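`COc1c[c:6]([c:4](-[c:8]2[n:3]n3c(C)cc(C(CC)CC)c3c([n:9]2[CH:5](C)C)=O)[cH:7]c1)[CH3:2]`

The part that moves is a benzene ring, joined through C4-C8 to the fused ring core and carrying a methoxy group opposite C4. Here is the molecule you are looking at: `COc1c[c:6]([c:4](-[c:8]2[n:3]n3c(C)cc(C(CC)CC)c3c([n:9]2[CH:5](C)C)=O)[cH:7]c1)[CH3:2]`. The motion is the passage of two linked aromatic rings through a common plane. Look along that axis and note what flanks it. Around C4-C8, N9 bears a branched alkyl carbon, N3 is bare, C6 bears a methyl group and C7 bears a hydrogen. Now turn the ring in your mind until both ring systems share a plane. In the flat form C6 lines up with N3, and C7 with N9. Where do the figures below come from? The energies and structures were produced by OrbMol v2 (a neural network potential).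

The forecaster looked at the two neighbours of the axis and saw how unlike they were: N3 offered only its in-plane lone pair, while N9 carried an isopropyl group already pressed against the carbonyl. The para methoxy group seemed too remote to matter. At the start, the forecaster reasoned, the isopropyl group and the ortho methyl together would push the aryl ring toward a right angle, with little conjugation at stake, though the methyl side could lean toward the open N3 edge and leave the twist somewhat short of perpendicular. This passage looked like the easier of the two flat ones, with the methyl nestling its hydrogens beside the nitrogen lone pair at little cost. The main price, in the forecaster's view, lay with H7 pressing into the isopropyl group, whose methine H5 would turn toward the aryl ring and drive the two methyls at the carbonyl oxygen. Splaying of bond angles and bending out of plane at C8 and N9 were thought to relieve part of this, regained conjugation was thought to return a little, and the forecaster settled on a barrier of middling height.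

Now set that reasoning beside the calculation, and take the geometry first. The angle between the two ring planes goes from about 90° in the first minimum to 24° at the transition state and to about 90° in the second minimum. The guess for the twist at the start, 78°, lay about 12° too narrow. The torsion angle C6-C4-C8-N9 is 152° in the transition structure. How tight does the passage get? At the saddle point, where C6 meets N3, H2···N3 is down to 2.44 Å. At the transition state, where C7 meets N9, H7···H5 is down to 1.75 Å. And the framework around the axis? The angle C4-C8-N3 is 116° in the first minimum, 115° at the saddle and 116° in the second minimum. C4-C8 moves from 1.49 Å through 1.50 Å in the transition structure to 1.49 Å. The potential stands in for ωB97M-V/def2-TZVPD. What does the passage cost you? Gas-phase electronic energy is meant, counted from the starting form, where nothing else is named. The path demands a climb of 15.7 kcal/mol in electronic energy to the saddle point, and it carries a free energy barrier of 18.1 kcal/mol at 298 K (low modes after Grimme). The path was traced from one initial conformer. Here is the verdict on the forecast. For the barrier in electronic energy the forecast came to 13.0 kcal/mol, 2.7 kcal/mol too low. And where does the path finish? The end lies at 0.1 kcal/mol in electronic energy against the start, which counts as level. In free energy at 298 K the end lies at 0.2 kcal/mol against the start. Only this passage was computed, not the one that brings C6 past N9.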